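`CC(=O)C[N:2]1CCCC1.[CH3:4][Br:9]`

Notes to self, one step. The amine is a five-membered ring with one nitrogen in it. That ring nitrogen is N2, and it carries three carbons and no hydrogen: two ring carbons and an outside methylene. The methylene links N2 to a ketone carbonyl. The other partner is tiny: C4 is a methyl carbon with three hydrogens and Br9 on it.

As drawn: `CC(=O)C[N:2]1CCCC1.[CH3:4][Br:9]>>CC(=O)C[N+:2]1([CH3:4])CCCC1.[Br-:9]`.

As drawn, from left to right, this step is a Menshutkin reaction (an amine with an alkyl halide).

N2-C4 forms and C4-Br9 breaks, in the same step. Both molecules on the left are neutral. On the right N2 carries four carbons and a positive formal charge, and the bromine stands alone as an anion.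

The forecaster reasoned that the ring nitrogen was a good nucleophile. It thought the ring would keep its substituents pulled back from the incoming methyl carbon. The forecaster judged C4 an excellent electrophile with a good leaving group. The ketone should draw electron density from N2 through the methylene, and that should raise the barrier slightly. The forecaster argued that the polar medium would help a step building up charge separation. The forecaster concluded that the barrier would be ordinary for this class. For the overall energy, the forecaster expected a downhill step from the separated neutral molecules. The strong N2-C4 bond and the solvation of both ions should outweigh the loss of C4-Br9. The forecaster judged that the drop would stay short of enormous.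

Now the height of the saddle point, which needs a convention first. Unless something else is named, an energy here is an electronic energy at ωB97M-V/def2-TZVP on geometries from B3LYP-D3(BJ)/ma-def2-SVP (with p functions on hydrogen) in a conductor-like polarizable continuum model of acetonitrile, and a barrier is counted from the separated molecules; the geometries were optimised in that medium too.

The starting figure is an 11.1 kcal/mol barrier in electronic energy above the separated molecules at ωB97M-V/def2-TZVP//B3LYP-D3(BJ)/ma-def2-SVP (with p functions on hydrogen) in a conductor-like polarizable continuum model of acetonitrile.

The blind forecast of 21.0 kcal/mol for the barrier in electronic energy above the separated molecules at ωB97M-V/def2-TZVP//B3LYP-D3(BJ)/ma-def2-SVP (with p functions on hydrogen) in a conductor-like polarizable continuum model of acetonitrile came out 9.9 kcal/mol too high.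

That is one saddle point, and several numbers can describe it, so I walk through the kinds of energy in order. Zero-point energy is the vibrational energy a molecule keeps even in its lowest state.

With that term the step has a 12.5 kcal/mol barrier in electronic energy with zero-point energy above the separated molecules at ωB97M-V/def2-TZVP//B3LYP-D3(BJ)/ma-def2-SVP (with p functions on hydrogen) in a conductor-like polarizable continuum model of acetonitrile. Enthalpy comes next, with a 12.3 kcal/mol barrier in enthalpy above the separated molecules at ωB97M-V/def2-TZVP//B3LYP-D3(BJ)/ma-def2-SVP (with p functions on hydrogen) in a conductor-like polarizable continuum model of acetonitrile. Free energy in its harmonic form then gives a 23.5 kcal/mol barrier in free energy (harmonic, 1 atm) above the separated molecules at ωB97M-V/def2-TZVP//B3LYP-D3(BJ)/ma-def2-SVP (with p functions on hydrogen) in a conductor-like polarizable continuum model of acetonitrile. Treating the low modes differently gives a 24.0 kcal/mol barrier in free energy (low modes after Grimme, 1 atm) above the separated molecules at ωB97M-V/def2-TZVP//B3LYP-D3(BJ)/ma-def2-SVP (with p functions on hydrogen) in a conductor-like polarizable continuum model of acetonitrile. Switching the standard state brings a 21.6 kcal/mol barrier in free energy (harmonic, 1 M) above the separated molecules at ωB97M-V/def2-TZVP//B3LYP-D3(BJ)/ma-def2-SVP (with p functions on hydrogen) in a conductor-like polarizable continuum model of acetonitrile. The same switch with the low-mode treatment yields a 22.1 kcal/mol barrier in free energy (low modes after Grimme, 1 M) above the separated molecules at ωB97M-V/def2-TZVP//B3LYP-D3(BJ)/ma-def2-SVP (with p functions on hydrogen) in a conductor-like polarizable continuum model of acetonitrile.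

Where the step leads is the last question. The path has a reaction energy of -24.9 kcal/mol in electronic energy between the minima at the two ends of the path at ωB97M-V/def2-TZVP//B3LYP-D3(BJ)/ma-def2-SVP (with p functions on hydrogen) in a conductor-like polarizable continuum model of acetonitrile. The second level has a reaction energy of -26.5 kcal/mol in electronic energy between the minima at the two ends of the path at B3LYP-D3(BJ)/ma-def2-SVP (with p functions on hydrogen) in a conductor-like polarizable continuum model of acetonitrile. The step also has a reaction energy of -22.0 kcal/mol in electronic energy between the separate, relaxed molecules of the two sides at ωB97M-V/def2-TZVP//B3LYP-D3(BJ)/ma-def2-SVP (with p functions on hydrogen) in a conductor-like polarizable continuum model of acetonitrile.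

The blind forecast of -11.0 kcal/mol for the reaction energy in electronic energy between the separate, relaxed molecules of the two sides at ωB97M-V/def2-TZVP//B3LYP-D3(BJ)/ma-def2-SVP (with p functions on hydrogen) in a conductor-like polarizable continuum model of acetonitrile came out 11.0 kcal/mol too high.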